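`[CH:4](=[CH:3]/C(=O)c1ccc(cc1OC)OC)\[c:10]1[c:1](-[c:5]2[cH:11]cc(Cl)c[c:2]2[Cl:6])[n:7]n([cH:8]1)-c1ccccc1`

I start with the rings. A pyrazole sits at the centre, with a phenyl ring on its nitrogen. Its carbon C1 is bonded to C5 of a dichlorophenyl ring. Its neighbouring carbon C10 carries an arm through C4 and C3 to a ketone, and that ketone is bonded to a dimethoxyphenyl ring. Here is the molecule.

`[CH:4](=[CH:3]/C(=O)c1ccc(cc1OC)OC)\[c:10]1[c:1](-[c:5]2[cH:11]cc(Cl)c[c:2]2[Cl:6])[n:7]n([cH:8]1)-c1ccccc1`

The bond C1-C5 is what moves. No bond forms or breaks: this is the passage of two joined aromatic rings through one plane. Next to the axis, C2 bears a chlorine, C11 bears a hydrogen, C10 bears an alkene or imine carbon and N7 is bare. Energies and structures come from a neural network potential, OrbMol v2. In the flat form C10 lines up with C11, and N7 with C2. Only this passage was computed, not the one that brings C10 past C2.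

The forecaster pictured the aryl ring strongly twisted at the start, reasoning that the chlorine sat comfortably near neither neighbour and that the vinyl arm crowded the ring. It judged that the splayed substituents of the pyrazole eased the clash enough to stop short of a right angle. It took this flat form as the easier route, with Cl6 facing the small nitrogen N7 and sparing the vinyl arm. It still counted penalties: Cl6 met the lone pair of N7, mainly electrostatically, and H11 pressed on C4 and H4. It supposed that the vinyl arm gave relief by rotating out of the pyrazole plane and bending, at some cost in conjugation, and that angle widening at C1 and C5 helped too. It credited partial recovery of conjugation between the rings with offsetting a small share of the cost. It settled on a moderate barrier, above that of an unsubstituted biaryl and far below that of the route setting chlorine against the vinyl arm.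

Now I open the calculation. Energies are gas-phase electronic energy, counted from the starting form. The passage costs a 5.8 kcal/mol barrier. The barrier belongs to one starting conformer. The guess of 6.0 kcal/mol for the barrier came out 0.2 kcal/mol too high. End minus start is 0.5 kcal/mol, too little to call one the lower. The potential mimics ωB97M-V in def2-TZVPD.

Next I follow the geometry. The angle between the two ring planes goes from about 55° before the turn to 10° in the transition state and to about 70° after the turn. For the twist at the start the guess came to 57°, about 2° too wide. The torsion C10-C1-C5-C2 is 169° at the transition state. On the edge where C10 faces C11, the closest contact at the transition state is H4···H11 at 1.94 Å. Where N7 passes C2, N7···Cl6 closes to 2.88 Å in the transition structure. The angle C10-C1-C5 goes from 127° through 129° in the transition state to 127°. A turn about C4-C10 comes with the motion.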